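Let us put the step on the board, `FC(F)(F)c1cccc(/[C:6]([CH:7]=[CH2:3])=[CH:1]/[CH:10]=[CH:5]\[CH3:4])c1>>FC(F)(F)c1cccc([C:6](=[CH:7]/[CH3:3])/[CH:1]=[CH:10]\[CH:5]=[CH2:4])c1`: the bond H4-C4 has to break and the bond H4-C3 has to form. As drawn, from left to right, this step is a [1,7]-sigmatropic hydrogen shift. We walk along the chain as drawn. C4 is the methyl carbon at one end and C3 is the methylene end of the vinyl group at the other; between them run C5, C10, C1, C6 and C7, and C6 carries the aryl ring with its trifluoromethyl group. As H4 travels from C4 to C3, the double bonds shift along the chain. C4-C5 rises to a double bond, C10-C1 rises to a double bond and C6-C7 rises to a double bond. C5-C10 drops to a single bond, C1-C6 drops to a single bond and C7-C3 drops to a single bond. In the product C3 is the methyl carbon and C4 the methylene end, so the two ends have traded roles.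

Now we want a number for this step, and the questions pile up. How high is the barrier? From which point do we count it? How far does the number move with the level of theory? And what does a continuum medium do to it?

We fix our convention here: energies are given in electronic energy at ωB97M-V/def2-TZVP//B3LYP-D3(BJ)/def2-SVP in the gas phase, unless something else is named, and a barrier is counted from the reactant at its lowest located minimum. For our step the calculation gives a barrier in electronic energy above the reactant at its lowest located minimum at ωB97M-V/def2-TZVP//B3LYP-D3(BJ)/def2-SVP in the gas phase that comes to 27.8 kcal/mol.

We have one molecule on the board, and the minimum at the reactant end of the path is a starting point of its own. The same saddle point carries a barrier in electronic energy above the minimum at the reactant end of the path at ωB97M-V/def2-TZVP//B3LYP-D3(BJ)/def2-SVP in the gas phase that comes to 23.9 kcal/mol.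

Next we keep the geometries and change the level. The barrier in electronic energy above the reactant at its lowest located minimum in the gas phase, always with the saddle point and the minima on both sides as optimised at B3LYP-D3(BJ)/def2-SVP, comes to 21.8 kcal/mol at B3LYP-D3(BJ)/def2-SVP, 25.1 kcal/mol at M06-2X/6-31G(d), 20.1 kcal/mol at PBE0-D3(BJ)/def2-SVP, 23.9 kcal/mol at ωB97X-D/def2-SVP and 27.8 kcal/mol at ωB97M-V/def2-TZVP. We take the shifts one at a time. For the first of them, in electronic energy in the gas phase, the change from B3LYP-D3(BJ)/def2-SVP to M06-2X/6-31G(d)//B3LYP-D3(BJ)/def2-SVP raises the barrier, counted from the reactant at its lowest located minimum, by 3.3 kcal/mol. For the second, in electronic energy in the gas phase, the change from B3LYP-D3(BJ)/def2-SVP to PBE0-D3(BJ)/def2-SVP//B3LYP-D3(BJ)/def2-SVP lowers the barrier, counted from the reactant at its lowest located minimum, by 1.7 kcal/mol. For the third, in electronic energy in the gas phase, the change from B3LYP-D3(BJ)/def2-SVP to ωB97X-D/def2-SVP//B3LYP-D3(BJ)/def2-SVP raises the barrier, counted from the reactant at its lowest located minimum, by 2.2 kcal/mol.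

Last come the continuum media, two models in each of two solvents. Going from the gas phase to a conductor-like polarizable continuum model of toluene at B3LYP-D3(BJ)/def2-SVP, in electronic energy, moves the barrier, counted from the reactant at its lowest located minimum, by 0.3 kcal/mol, which counts as about the same, and going from the gas phase to the SMD (solvation model based on density) continuum model of toluene at B3LYP-D3(BJ)/def2-SVP, in electronic energy, moves the barrier, counted from the reactant at its lowest located minimum, by 0.0 kcal/mol, which counts as about the same. Going from the gas phase to a conductor-like polarizable continuum model of acetonitrile at B3LYP-D3(BJ)/def2-SVP, in electronic energy, moves the barrier, counted from the reactant at its lowest located minimum, by 0.5 kcal/mol, which counts as about the same, and going from the gas phase to the SMD (solvation model based on density) continuum model of acetonitrile at B3LYP-D3(BJ)/def2-SVP, in electronic energy, moves the barrier, counted from the reactant at its lowest located minimum, by 0.3 kcal/mol, which counts as about the same.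

Where does the step lead? The path ends with a -0.4 kcal/mol reaction energy in electronic energy between the minima at the two ends of the path at B3LYP-D3(BJ)/def2-SVP in the gas phase. The step has a 0.0 kcal/mol reaction energy in electronic energy between the minima at the two ends of the path at ωB97M-V/def2-TZVP//B3LYP-D3(BJ)/def2-SVP in the gas phase.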